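Which groups sit on or next to the reacting atoms of `COC(=O)[N:9]=[N+:1]=[N-:6].C[C:8]#[C:4]C(F)F>>COC(=O)[n:9]1[n:1][n:6][c:4](C(F)F)[c:8]1C`? The azide `COC(=O)[N:9]=[N+:1]=[N-:6]` is a chain of three nitrogens, N9, N1 and N6. N9 carries the methoxycarbonyl group, attached through its carbonyl carbon, and N6 is the terminal atom of the chain and carries no substituent. In the alkyne `C[C:8]#[C:4]C(F)F`, C8 bears a methyl group and C4 bears a difluoromethyl group.

As drawn, from left to right, this step is a 1,3-dipolar cycloaddition of an azide to an alkyne.

Which bonds change between these atoms? Two bonds form. N9-C8 forms between the nitrogen with the methoxycarbonyl group and the carbon with the methyl group. N6-C4 forms between the terminal nitrogen and the carbon with the difluoromethyl group. C8-C4, a triple bond in the alkyne, becomes a bond of the new ring, and so do N9-N1 and N1-N6, drawn as double bonds in the azide.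

What is new in the product `COC(=O)[n:9]1[n:1][n:6][c:4](C(F)F)[c:8]1C`? It holds a triazole, a ring of five atoms with three adjacent nitrogens and two carbons. N9 is now a ring nitrogen bearing the methoxycarbonyl group, with the methyl-bearing C8 as its neighbour, and the difluoromethyl-bearing C4 is bonded to N6.

Counted from the complex of the two partners: electronic energies, gas phase, geometries from B3LYP-D3(BJ)/def2-SVP throughout.

Between B3LYP-D3(BJ)/def2-SVP and B3LYP-D3(BJ)/def2-TZVP this step's barrier moves by +0.6 kcal/mol: from 22.1 kcal/mol to 22.7 kcal/mol.

That move has a median of +2.0 kcal/mol in its class (34 steps computed alike) and runs from +1.6 kcal/mol to +2.3 kcal/mol in eight of ten: this step lies under the lower end of that span.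

For a next step computed alike expect the barrier at B3LYP-D3(BJ)/def2-TZVP within 0.4 kcal/mol of its barrier at B3LYP-D3(BJ)/def2-SVP plus the class's median: eight of ten or more of the counted steps lay inside.

Left as it stands, this step's 22.1 kcal/mol at B3LYP-D3(BJ)/def2-SVP lies 0.6 kcal/mol from its barrier at B3LYP-D3(BJ)/def2-TZVP; once the median is added the distance is 1.4 kcal/mol (the sum: 24.1 kcal/mol): outside the allowance; on this step the median added makes the miss larger, not smaller.

None of the 34 steps counted is this step.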